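Bonds to settle, by label, in `[H]/N=[C:4]1\[C:2](=N/[H])[CH:9](C)[CH2:8]1>>C[CH:9]=[CH2:8].N=[C:4]=[C:2]=N`: C9-C2 breaks, C8-C4 breaks, C9-C8 rises to a double bond, C4-C2 rises to a double bond. The bonds that change in this step: two carbon-carbon bonds break and two carbon-carbon single bonds become double bonds; the members of its class, steps that start from one molecule, drawn from two public data sets and recomputed here, share this pattern. In the steps of one class the same bonds change and the same ones share an atom; the members have at most 10 non-hydrogen atoms.

The starting molecule is a neutral four-membered carbon ring made of C2, C4, C8 and C9, with no formal charge on any atom. C2 and C4 are neighbouring ring carbons, and each carries a doubly bonded imine nitrogen with one hydrogen on it. C2 is also joined to C9, and C4 is also joined to C8. C9 bears a methyl group and one hydrogen, while C8 is a ring methylene with two hydrogens. The two bonds that break are opposite sides of the ring. At the saddle point the reacting atoms form a ring of four atoms. Two molecules come out. Propene, `[CH2:8]=[CH:9]C`, has its new double bond between the methyl-bearing C9 and the terminal C8. In `N=[C:4]=[C:2]=N`, C2 and C4 are doubly bonded to each other and each is doubly bonded to its nitrogen, a chain of three cumulated double bonds.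

Both barriers are electronic energies in the gas phase, counted from the minimum at the reactant end of the path, on geometries from B3LYP-D3(BJ)/def2-SVP. The barrier of this step: 69.3 kcal/mol at B3LYP-D3(BJ)/def2-SVP; 75.2 kcal/mol at ωB97M-V/def2-TZVP; the move, +5.9 kcal/mol. Eight of ten of the 67 steps of its class computed alike show a move between +2.3 kcal/mol and +6.7 kcal/mol, with a median of +4.6 kcal/mol: this step lies inside that span. For a next step of this class computed alike: add the class's median to the barrier at B3LYP-D3(BJ)/def2-SVP and allow for 2.3 kcal/mol: in eight of ten or more of these steps the sum lay that near the barrier at ωB97M-V/def2-TZVP. With nothing added this step's barriers at B3LYP-D3(BJ)/def2-SVP and at ωB97M-V/def2-TZVP lie 5.9 kcal/mol apart; once the median is added the distance is 1.3 kcal/mol (the sum: 73.9 kcal/mol): within the allowance. This step is itself among the 67 steps counted.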